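`COC(=O)[N-:6]/[N+:4](C)=[N:7]/C.C1CC1[C:3]#[CH:5]>>COC(=O)[N:6]1[N:4](C)[N:7](C)[C:3](C2CC2)=[CH:5]1`

`C/[N:7]=[N+:4](\C)[N-:6]C(=O)C(F)(F)F.C1CC1[C:3]#[CH:5]>>C[N:7]1[N:4](C)[N:6](C(=O)C(F)(F)F)[CH:5]=[C:3]1C1CC1`

Each of the two reactions drawn here, read from left to right, is a 1,3-dipolar cycloaddition of an azimine to an alkyne.

The single change between the two structures is the group on N6: the methoxycarbonyl member carries a methoxycarbonyl group there, the trifluoroacetyl member a trifluoroacetyl group, each attached through its carbonyl carbon. The rest of the drawing is common to both members. The azimine is an open chain of three nitrogen atoms in the sequence N7, N4, N6. N4, the central atom, bears a methyl group and a formal positive charge. N7 bears a methyl group and is joined to N4 by a double bond. N6, at the other end of the chain, bears the formal negative charge. The alkyne is terminal: a triple bond joins C3, which bears a cyclopropyl ring, to C5, which bears a hydrogen.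

Two bonds form in each reaction, N7-C3 and N6-C5, and they close a ring of five atoms: N6, N4, N7, C3 and C5. As drawn, no pair of bonded atoms comes apart. The N7-N4 double bond drops to a single bond, and the C3-C5 triple bond becomes a double bond. The varied group stands directly on an atom that gains a bond, N6, which becomes bonded to C5.

Each product is a neutral ring with three adjacent nitrogen atoms and a double bond between C3 and C5. N4 and N7 each carry a methyl group, C3 the cyclopropyl ring and C5 its hydrogen, while N6 carries the methoxycarbonyl group in one product and the trifluoroacetyl group in the other.

Both media are asked on one set of geometries, optimised in the gas phase; a barrier means, for both members, the height above the separated molecules; which barrier is the lower is said only for gaps over 1.0 kcal/mol; the numbers compared are electronic energies at B3LYP-D3(BJ)/def2-SVP.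

The methoxycarbonyl member's barrier stands at 7.7 kcal/mol and the trifluoroacetyl member's at 6.4 kcal/mol in the gas phase: the trifluoroacetyl member has the lower one, by 1.3 kcal/mol.

The methoxycarbonyl member comes to a barrier of 10.4 kcal/mol in a conductor-like polarizable continuum model of toluene, the trifluoroacetyl member to one of 9.3 kcal/mol: the trifluoroacetyl member has the lower one, by 1.1 kcal/mol.

Between the gas phase and the conductor-like model of toluene the two barriers move by +2.7 kcal/mol (the methoxycarbonyl member) and +2.9 kcal/mol (the trifluoroacetyl member); with its sign, as the trifluoroacetyl member's barrier less the methoxycarbonyl member's, the gap reads -1.3 kcal/mol and then -1.1 kcal/mol: a move of 0.2 kcal/mol.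

Over 532 counted pairs, made of 359 reactions of this class, a gap moves by 0.6 kcal/mol in the median where a barrier moves by 2.0 kcal/mol (sizes alone), and by 1.2 kcal/mol or less in eight pairs of ten; 355 of the pairs have a gap that is called in the gas phase: in the conductor-like model of toluene the order is kept in 325 of these, turned round in 2 and too close to call in 28; the count holds this pair too.

When a further pair of the class is taken up, the gap in the conductor-like model of toluene is estimated as the gap in the gas phase, plus or minus 1.2 kcal/mol in eight cases of ten; against a gap's 0.6 kcal/mol, a barrier's own median move is 2.0 kcal/mol: twice as much or more; what is counted is how the change of medium carries through a pair, not the error of the continuum model.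

For this pair the gap's move is 0.2 kcal/mol: within the 1.2 kcal/mol of eight in ten; and the order stands: the lower barrier is the trifluoroacetyl member's in the gas phase and in the conductor-like model of toluene.

How often such an estimate holds was counted on some computed cases of the class; for further cases it may hold less often.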